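Student: Here is the step, `[C@@H](c1c[n:4]cnc1Cc1ccccc1)(O)C1CCN(CC1)S(C)(=O)=O.c1cc([CH2:1][Br:8])ccc1F>>c1(ccc(F)cc1)[CH2:1][n+:4]1cnc(c([C@@H](C2CCN(CC2)S(C)(=O)=O)O)c1)Cc1ccccc1.[Br-:8]`. Which bonds change, and what is the barrier?

Tutor: Two bonds change: N4-C1 forms and C1-Br8 breaks. The change drawn is a displacement of halide from an alkyl halide by a pyridine-type ring nitrogen. Begin with what the drawing tells you. C1 is a methylene carbon that carries Br8, two hydrogens and a benzene ring, and that ring has a fluorine opposite the methylene. N4 is one of two nitrogens in a six-membered ring. Both neighbours of N4 are ring carbons that carry hydrogen, so no substituent stands directly beside it. Two bonds from N4 on one side is a ring carbon bearing a carbon with a hydroxyl group, and that carbon is joined to a piperidine ring with a methanesulfonyl group on its nitrogen. Two bonds from N4 on the other side is the second ring nitrogen, next to the carbon that carries a benzyl group. All of those groups keep their bonds in the drawn product. On the right stand a ring cation and a bromide anion, made from two neutral molecules.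

That leaves three open questions. How long are N4-C1 and C1-Br8 at the saddle? Which partner gives up electrons? What is the barrier?

For comparison, the calculation shows C1-Br8 at 1.96 Å at the path's reactant end, and an N4-C1 distance of 1.48 Å at the product end of the path. Between these pictures stands the saddle point, with N4-C1 measuring 1.90 Å and C1-Br8 at 2.60 Å in the transition state.

How much of each bond is present in that structure? One convention comes in here: Wiberg bond orders and charges were computed with GFN2-xTB. The same geometry carries an N4-C1 bond order of 0.40 in the transition state and a C1-Br8 bond order of 0.42.

Now the electrons. The substrate has given up charge at the transition state, and the fluorobenzyl bromide has taken up charge at the transition state.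

That leaves the height. Barriers count from the complex of the two partners, as gas-phase free energy (1 atm, 298 K, Grimme's treatment of low modes), unless noted. OrbMol v2 (a neural network potential) supplied both energies and geometries. For this step, the calculation yields a 34.1 kcal/mol barrier. One initial conformer stands behind the barrier. The potential aims to copy ωB97M-V in def2-TZVPD.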